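Reading `C[C@@H:9]([C:3](C1CC1)=[O:5])[Si:2](C)(C)C>>C/[CH:9]=[C:3](\C1CC1)[O:5][Si:2](C)(C)C` from the left: C9 carries a methyl group, a hydrogen and Si2 with its three methyl groups. Next to it sits C3, the carbonyl carbon, which holds O5 by a double bond and also bears a cyclopropyl ring. On the right, Si2 sits on O5, and C9 and C3 share a double bond.

As drawn, from left to right, this step is a 1,3-shift of a silyl group from carbon to oxygen.

Bond by bond: Si2-O5 forms, Si2-C9 breaks, C9-C3 rises to a double bond and C3-O5 drops to a single bond.

Before any calculation, what could one say? The forecaster expected energy to be released overall because a silicon-oxygen bond should be far stronger than a silicon-carbon bond. The forecaster mistakenly reasoned that the lost carbonyl pi bond and the new carbon-carbon pi bond would roughly cancel, when in fact a carbonyl pi bond is considerably stronger. The forecaster judged that the methyl on C9 and the cyclopropyl on C3 would stabilise the new double bond. For the barrier, the forecaster expected the cost to lie in bringing silicon into a trigonal bipyramidal arrangement while the carbon-silicon bond stayed largely intact. It expected the three methyl groups on silicon to raise that cost slightly.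

Unless something else is named, an energy here is an electronic energy at ωB97M-V/def2-TZVP on geometries from B3LYP-D3(BJ)/def2-SVP in the gas phase, and a barrier is counted from the reactant at its lowest located minimum.

How high is the saddle point? The calculation places it at a barrier in electronic energy above the reactant at its lowest located minimum at ωB97M-V/def2-TZVP//B3LYP-D3(BJ)/def2-SVP in the gas phase that comes to 28.9 kcal/mol. The blind forecast of 31.0 kcal/mol for the barrier in electronic energy above the reactant at its lowest located minimum at ωB97M-V/def2-TZVP//B3LYP-D3(BJ)/def2-SVP in the gas phase was 2.1 kcal/mol too high.

Now down the ladder of energy kinds, one rung at a time. The first rung is a barrier in electronic energy with zero-point energy above the reactant at its lowest located minimum at ωB97M-V/def2-TZVP//B3LYP-D3(BJ)/def2-SVP in the gas phase that comes to 27.8 kcal/mol. Next along comes a barrier in enthalpy above the reactant at its lowest located minimum at ωB97M-V/def2-TZVP//B3LYP-D3(BJ)/def2-SVP in the gas phase that comes to 27.5 kcal/mol. The rung after that holds a barrier in free energy (harmonic, 1 atm) above the reactant at its lowest located minimum at ωB97M-V/def2-TZVP//B3LYP-D3(BJ)/def2-SVP in the gas phase that comes to 28.4 kcal/mol. The low-mode treatment brings a barrier in free energy (low modes after Grimme, 1 atm) above the reactant at its lowest located minimum at ωB97M-V/def2-TZVP//B3LYP-D3(BJ)/def2-SVP in the gas phase that comes to 28.2 kcal/mol.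

Note for later: a standard state is the reference concentration or pressure to which a free energy refers, and for dissolved species that reference is a fixed molarity.

On the molar footing, the saddle point stands at a barrier in free energy (harmonic, 1 M) above the reactant at its lowest located minimum at ωB97M-V/def2-TZVP//B3LYP-D3(BJ)/def2-SVP in the gas phase that comes to 28.4 kcal/mol. The low-mode version of that is a barrier in free energy (low modes after Grimme, 1 M) above the reactant at its lowest located minimum at ωB97M-V/def2-TZVP//B3LYP-D3(BJ)/def2-SVP in the gas phase that comes to 28.2 kcal/mol.

Same structures, other levels next. Keeping the structures of the saddle point and of the minima on both sides as B3LYP-D3(BJ)/def2-SVP gave them, the barrier in electronic energy above the reactant at its lowest located minimum in the gas phase is 32.2 kcal/mol at B3LYP-D3(BJ)/def2-SVP, 30.6 kcal/mol at B3LYP/6-31G(d), 30.7 kcal/mol at B3LYP-D3(BJ)/def2-TZVP, 30.8 kcal/mol at PBE0-D3(BJ)/def2-SVP and 28.9 kcal/mol at ωB97M-V/def2-TZVP. Taking the shifts one at a time, set against B3LYP-D3(BJ)/def2-SVP, B3LYP/6-31G(d)//B3LYP-D3(BJ)/def2-SVP lowers the barrier, counted from the reactant at its lowest located minimum, by 1.6 kcal/mol, both in electronic energy in the gas phase. Next, set against B3LYP-D3(BJ)/def2-SVP, B3LYP-D3(BJ)/def2-TZVP//B3LYP-D3(BJ)/def2-SVP lowers the barrier, counted from the reactant at its lowest located minimum, by 1.5 kcal/mol, both in electronic energy in the gas phase. And for the other functional, set against B3LYP-D3(BJ)/def2-SVP, PBE0-D3(BJ)/def2-SVP//B3LYP-D3(BJ)/def2-SVP lowers the barrier, counted from the reactant at its lowest located minimum, by 1.4 kcal/mol, both in electronic energy in the gas phase.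

Solvent comes last. Going from the gas phase to a conductor-like polarizable continuum model of acetonitrile at B3LYP-D3(BJ)/def2-SVP, in electronic energy, raises the barrier, counted from the reactant at its lowest located minimum, by 1.7 kcal/mol. In the second medium, going from the gas phase to a conductor-like polarizable continuum model of toluene at B3LYP-D3(BJ)/def2-SVP, in electronic energy, moves the barrier, counted from the reactant at its lowest located minimum, by 0.9 kcal/mol, which counts as about the same. Going from the gas phase to the SMD (solvation model based on density) continuum model of toluene at B3LYP-D3(BJ)/def2-SVP, in electronic energy, moves the barrier, counted from the reactant at its lowest located minimum, by 0.4 kcal/mol, which counts as about the same.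

Where does the step lead? It ends on a reaction energy of -9.0 kcal/mol in electronic energy between the minima at the two ends of the path at ωB97M-V/def2-TZVP//B3LYP-D3(BJ)/def2-SVP in the gas phase. It also has a reaction energy of -7.7 kcal/mol in electronic energy between the minima at the two ends of the path at B3LYP-D3(BJ)/def2-SVP in the gas phase. The calculation further shows a reaction energy of -7.6 kcal/mol in electronic energy between the separate, relaxed molecules of the two sides at ωB97M-V/def2-TZVP//B3LYP-D3(BJ)/def2-SVP in the gas phase. The blind forecast of -15.0 kcal/mol for the reaction energy in electronic energy between the separate, relaxed molecules of the two sides at ωB97M-V/def2-TZVP//B3LYP-D3(BJ)/def2-SVP in the gas phase was 7.4 kcal/mol too low.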